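Let us put on the board what the forecaster could see. It had the two drawn sides, `[H]/N=C\[N:9](O)[CH2:2][O:6][CH:7]=C>>[O:6]=[CH2:2].[H]/N=C\[N:9](O)[CH:7]=C`, the list of bonds that change, and the name of the method. It had no number from any calculation.

We read the drawing ourselves. In the reactant `[H]/N=C\[N:9](O)[CH2:2][O:6][CH:7]=C`, N9 holds a hydroxy group and the methylene carbon C2. C2 is bonded to O6, and O6 to the vinyl carbon C7. In the products, N9-C7 forms, C7-O6 breaks and C2-N9 breaks. C2 and O6 stay joined and appear as `[CH2:2]=[O:6]`, beside `[H]/N=C\[N:9](O)[CH:7]=C`. The reacting atoms N9, C2, O6 and C7 make a ring of four atoms at the saddle point.

Now the reasoning of the forecaster. It reasoned that N9 shares its lone pair with its neighbours and should therefore be a reluctant nucleophile toward C7. The forecaster thought that O6 could feed electron density into the growing carbonyl group and so ease the loss of C2-N9. It expected poor orbital overlap in the small ring to make the step costly, and it expected the help from O6 and the release of a stable carbonyl compound to hold that cost down. For the geometry, the forecaster argued that bond making and bond breaking should run evenly in so tight a ring. It expected C2-N9 to be stretched clearly beyond an ordinary single bond yet still held, and it expected N9-C7 to be slightly longer than that. The forecaster concluded that two such balanced distances should place the transition state in the middle between the two sides.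

We turn to the saddle point itself, geometry before energy. The calculation gives 1.73 Å for N9-C7 and 1.81 Å for C7-O6 and 1.51 Å for C2-N9 at the transition state. For what comes next on the board, bond orders are Wiberg bond orders in the IAO basis and charges are IAO charges, at B3LYP-D3(BJ)/def2-SVP on the data set's geometries. The calculation finds a bond order of 0.61 for N9-C7 at the transition state, a bond order of 0.49 for C7-O6 and a bond order of 0.87 for C2-N9. On how far each has come: N9-C7 stands at 56% of its change in bond order, and C7-O6 stands at 53% of its change in bond order. Then the third bond: C2-N9 stands at 13% of its change in bond order. Over the set, the three forming and breaking bonds have made 41% of their change in bond order on average, and the calculation gives a synchronicity of 0.66 at the transition state. Bond making and bond breaking thus run less evenly than the forecaster expected, with C2-N9 lagging behind the other two bonds.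

Now we need energies, and a convention for them: what follows is electronic energy at B3LYP-D3/TZVP in the gas phase wherever nothing else is named, with each barrier counted from the reactant as the data set optimised it on its own. The energies are the RGD1 data set's own, at B3LYP-D3/TZVP; the set assigned the saddle point to this reaction with a trained classifier and reports no path followed from it at a DFT level; bond orders and charges are ours, at B3LYP-D3(BJ)/def2-SVP on the data set's geometries. For the climb the calculation gives a 64.5 kcal/mol barrier in electronic energy at B3LYP-D3/TZVP in the gas phase (above the reactant as the data set optimised it on its own). Between the two sides it gives a reaction energy of 10.3 kcal/mol in electronic energy at B3LYP-D3/TZVP in the gas phase (between the molecules of the two sides, each as the data set optimised it on its own). For the way back it gives a 54.2 kcal/mol reverse barrier in electronic energy at B3LYP-D3/TZVP in the gas phase (above the separate products, each as the data set optimised it on its own).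

That leaves the verdicts, item by item. On the height: the blind forecast of 38.0 kcal/mol for the barrier in electronic energy at B3LYP-D3/TZVP in the gas phase (above the reactant as the data set optimised it on its own) came out 26.5 kcal/mol too low. On the new bond: the blind forecast of 2.10 Å for N9-C7 at the transition state came out 0.37 Å too long. On the bond from the methylene carbon to nitrogen: the forecast of 2.00 Å for C2-N9 came out 0.49 Å too long. On where the saddle point stands between the two sides: the blind forecast that the transition state would be central holds: this is a central transition state.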